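We write the step on the board: `C[N+](/[CH:8]=[N:9]\[C-:6](C)C)=[CH:5]\O>>CN1[CH:8]=[N:9][C:6](C)(C)[CH:5]1O`. One bond has to be made, C6-C5, and as drawn none has to be broken. C6 carries two methyl groups and the formal negative charge. C5 carries the hydroxyl group and one hydrogen, and it is doubly bonded to the nitrogen with the formal positive charge. That nitrogen also bears a methyl group and C8. C8 is doubly bonded to N9, and N9 is singly bonded to C6. The drawn double bond between C8 and N9 stands on both sides of the arrow, and so does the single bond between N9 and C6. The chain runs from C6 through N9, C8 and the nitrogen to C5, so joining its two ends closes a ring. In the product, `CN1C=NC(C)(C)C1O`, we count a five-membered ring, and the formal charges are gone.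

How high is the barrier to making C6-C5? What is the reaction energy between the two ends? And how far does each number differ from one level of theory to the next?

The saddle point and the minima on both sides were optimised at B3LYP-D3(BJ)/def2-SVP, and every other level we take up is a single point on those geometries. What follows is electronic energy at B3LYP-D3(BJ)/def2-SVP in the gas phase wherever nothing else is named, with each barrier counted from the minimum at the reactant end of the path. For closing the ring, the calculation finds a 26.6 kcal/mol barrier in electronic energy above the minimum at the reactant end of the path at B3LYP-D3(BJ)/def2-SVP in the gas phase. Beside that barrier stands a -51.9 kcal/mol reaction energy in electronic energy between the minima at the two ends of the path at B3LYP-D3(BJ)/def2-SVP in the gas phase.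

Now the single points. The first one leaves out the dispersion term and gives a 27.8 kcal/mol barrier in electronic energy above the minimum at the reactant end of the path at B3LYP/def2-SVP//B3LYP-D3(BJ)/def2-SVP in the gas phase. With it comes a -51.0 kcal/mol reaction energy in electronic energy between the minima at the two ends of the path at B3LYP/def2-SVP//B3LYP-D3(BJ)/def2-SVP in the gas phase. What does the dispersion term do to the barrier? At B3LYP-D3(BJ)/def2-SVP, in electronic energy, the D3(BJ) dispersion term lowers the barrier, counted from the minimum at the reactant end of the path, by 1.2 kcal/mol.

The next single point brings another functional and another basis set, and there the climb comes out as a 25.3 kcal/mol barrier in electronic energy above the minimum at the reactant end of the path at M06-2X/def2-TZVP//B3LYP-D3(BJ)/def2-SVP in the gas phase. Its partner for the whole step is a -59.0 kcal/mol reaction energy in electronic energy between the minima at the two ends of the path at M06-2X/def2-TZVP//B3LYP-D3(BJ)/def2-SVP in the gas phase. What is the shift against the geometry's own level? Set against B3LYP-D3(BJ)/def2-SVP, M06-2X/def2-TZVP//B3LYP-D3(BJ)/def2-SVP lowers the barrier, counted from the minimum at the reactant end of the path, by 1.3 kcal/mol, both in electronic energy in the gas phase.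

The remaining single point keeps that basis set under one more functional, and we read off a 23.6 kcal/mol barrier in electronic energy above the minimum at the reactant end of the path at ωB97M-V/def2-TZVP//B3LYP-D3(BJ)/def2-SVP in the gas phase. For the whole step it has a -63.3 kcal/mol reaction energy in electronic energy between the minima at the two ends of the path at ωB97M-V/def2-TZVP//B3LYP-D3(BJ)/def2-SVP in the gas phase. We ask for the shift once more. Set against B3LYP-D3(BJ)/def2-SVP, ωB97M-V/def2-TZVP//B3LYP-D3(BJ)/def2-SVP lowers the barrier, counted from the minimum at the reactant end of the path, by 3.0 kcal/mol, both in electronic energy in the gas phase.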